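`CC(=O)[C:8](C)=[N+:6]=[N-:7].C[C:9]#[C:3]C1CCC1`

Five atoms make the ring I have to watch: C8, N6, N7, C9 and C3. I write the step down before I do anything with it: `CC(=O)[C:8](C)=[N+:6]=[N-:7].C[C:9]#[C:3]C1CCC1>>CC(=O)[C@@:8]1(C)[N:6]=[N:7][C:9](C)=[C:3]1C1CCC1`. As drawn, from left to right, this step is a 1,3-dipolar cycloaddition of a diazo compound to an alkyne.

I take the ring atoms by origin. C8, N6 and N7 come from the diazo compound, C9 and C3 from the alkyne. On the left, C8 carries a methyl group and an acetyl group. It is bonded to N6, and N6 is bonded to N7. N6 bears the plus charge and N7 the minus charge. In the alkyne, C9 carries a methyl group and C3 a cyclobutyl group, and C3-C9 is the triple bond.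

Now the right side. The ring is closed. Two bonds form: C8-C3 and N7-C9. C8-N6 drops to a single bond. C3-C9 stands as a double bond in the ring, with the methyl group still on C9 and the cyclobutyl group still on C3. C8 has four single bonds: to N6, to C3, to its methyl group and to its acetyl group. The formal charges are gone from the product as drawn.

That settles the drawing. Now the numbers need their terms. Unless something else is named, an energy here is an electronic energy at B3LYP-D3(BJ)/def2-SVP in the gas phase and a barrier is counted from the complex of the two partners. Charges are IAO charges and bond orders are Wiberg bond orders in the IAO basis.

I fix my eye on the four atoms that gain new partners. Where do C8 and C3 stand, and N7 and C9, at a point on the climb? At 24% of the stretch of the path in which the bonds change, the electronic energy at B3LYP-D3(BJ)/def2-SVP in the gas phase is 21.5 kcal/mol above the complex of the two partners, with C8-C3 at 2.41 Å (bond order 0.17), N7-C9 at 2.29 Å (0.20).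

Next I want the top of the climb. How high is it? The climb comes out as a 22.7 kcal/mol barrier above the complex of the two partners, in electronic energy at B3LYP-D3(BJ)/def2-SVP in the gas phase. Beside it stands a 24.9 kcal/mol barrier above the complex of the two partners, in electronic energy at ωB97M-V/def2-TZVP//B3LYP-D3(BJ)/def2-SVP in the gas phase.

Where does the transition state lie? The two forming bonds have made 28% of their change in bond order at the transition state, on average: by that measure (under 40% early, over 60% late) it is early; where it lies on the way, in per cent of the stretch, is another measure. 34% of the stretch of the path in which the bonds change lies before the transition state.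

At the transition state the carbonyl group on C8 is s-trans: its oxygen lies on the side of its bond to C8 away from the double bond C8-N6. The path runs in one stage.

I go on to the other side of the transition state. What do C8-C3 and N7-C9 show there? At 49% of the stretch of the path in which the bonds change, the electronic energy at B3LYP-D3(BJ)/def2-SVP in the gas phase is 19.7 kcal/mol above the complex of the two partners, with C8-C3 at 2.15 Å (bond order 0.45), N7-C9 at 2.03 Å (0.50). The path goes on beyond the point at 49% of that stretch: the energy there is still 56.3 kcal/mol above the minimum at the product end of the path. The calculation gives a reaction energy that comes to -36.6 kcal/mol between the minima at the two ends of the path, in electronic energy at B3LYP-D3(BJ)/def2-SVP in the gas phase.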